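`C[n:4]1[n:5][n:2][c:3](-c2ccccc2C(F)(F)F)[n:1]1`

Start with what sits on the ring. N4 carries a methyl group. C3 carries a phenyl ring, and that phenyl ring has a trifluoromethyl group on the ring carbon right next to the point of attachment, ortho to the bond that leads to C3. N1, N2 and N5 bear no substituent at all. So the two groups stand on opposite sides of the heterocycle, with N1 as the one ring atom between C3 and N4 on the short side, and N2 and N5 as the pair between them on the other.

The reactant is a tetrazole, `Cn1nnc(-c2ccccc2C(F)(F)F)n1`, and the ring as drawn has five atoms: four nitrogens and one carbon. With labels it is `C[n:4]1[n:5][n:2][c:3](-c2ccccc2C(F)(F)F)[n:1]1`. Walking around it: N4 is bonded to N5 and N1, N5 to N2, N2 to C3, and C3 to N1.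

The whole step is `C[n:4]1[n:5][n:2][c:3](-c2ccccc2C(F)(F)F)[n:1]1>>C[N-:4][N+:1]#[C:3]c1ccccc1C(F)(F)F.[N:5]#[N:2]`. One molecule goes in and two come out, and every atom of the reactant ends up in one of them. C3-N2 breaks and N4-N5 breaks, which opens the ring and cuts it into two pieces. N2 and N5 leave as dinitrogen, `[N:5]#[N:2]`, drawn with N5-N2 as a triple bond. The other product, `C[N-:4][N+:1]#[C:3]c1ccccc1C(F)(F)F`, is a nitrile imine, an open chain made of the remaining ring atoms: N4, then N1, then C3. It is drawn with C3-N1 as a triple bond, a formal positive charge on N1 and a formal negative charge on N4. N1 stays bonded to N4. The methyl group stays on N4, now one end of the chain. The aryl group stays on C3, the other end, with its trifluoromethyl group still ortho.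

39 reactions that we have computed ourselves make up a card of this reaction's class: each, as drawn, a loss of dinitrogen from a 2,5-disubstituted tetrazole to a nitrile imine, each with a path that joins its two ends; all of them have an acceptor group, an alkyl group or a substituted alkyl group as their varied group; this reaction, of which the same holds, is not among them. The level is ωB97M-V/def2-TZVP//B3LYP-D3(BJ)/def2-SVP in the gas phase, the energies are electronic, and a barrier counts from the minimum at the reactant end of the path. From 45.7 kcal/mol to 52.9 kcal/mol run the middle eight tenths of the card's barriers; their median, 51.5 kcal/mol, is what the card estimates for this reaction. With each member left out in turn, the median of the others misses its barrier by 2.3 kcal/mol on the mean and comes within two kcal/mol for 79% of them. Calculated, this reaction's barrier is 50.3 kcal/mol. This barrier lies inside the span in which eight of ten of the card's barriers lie. The estimate is 1.2 kcal/mol too high; this miss is smaller than the card's mean error, 2.3 kcal/mol. At the saddle point, for C3-N2 eight of ten of the card's reactions have 1.78 Å to 1.83 Å; their median, the estimate, is 1.81 Å, and the calculation gives 1.81 Å, 0.00 Å from it; for N4-N5 eight of ten of the card's reactions have 2.13 Å to 2.26 Å; their median, the estimate, is 2.16 Å, and the calculation gives 2.15 Å, 0.01 Å from it. Judged by how far the bond changes have come, the transition state is late.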